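Which bonds does this step make and lose between its two molecules, and what stands at each reacting atom?

On the left, `C/[CH:7]=[N+:9](/C)[O-:4]` bears a methyl group and a hydrogen on C7 and a methyl group and O4 on N9, and `C/[N:3]=[CH:6]/CC(F)(F)F` bears a methyl group on N3 and, on C6, a hydrogen and a methylene group that carries the trifluoromethyl group; on the right stands `C[C@@H:7]1[N:9](C)[O:4][N:3](C)[C@H:6]1CC(F)(F)F`.

As drawn, from left to right, this step is a 1,3-dipolar cycloaddition of a nitrone to an imine. This way round is one of two ways in which these two partners could add; calculation alone does not settle which way such partners take in an experiment.

In the nitrone, C7 is double-bonded to N9, which bears a formal positive charge, and O4 bears a formal negative charge. In the imine, C6 is double-bonded to N3. The product side has two new bonds: C7-C6 forms between the two carbons, and O4-N3 forms between the oxygen of the nitrone and the nitrogen of the imine. No bond is gone altogether: C7-N9 drops to a single bond, and C6-N3 drops to a single bond. The product is one neutral molecule with a saturated five-membered ring, in which O4 stands between the two nitrogens. C7 and C6, each with one hydrogen, are drawn as stereocentres.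

The two levels differ in how the energy is computed, not in the structures: the geometries are those of B3LYP-D3(BJ)/def2-SVP; all energies are electronic energies in the gas phase; each reaction energy is taken between the separate, relaxed molecules of the two sides. For this step the calculation gives a reaction energy of 2.6 kcal/mol at B3LYP-D3(BJ)/def2-SVP and of 10.8 kcal/mol at B3LYP-D3(BJ)/def2-TZVP: the reaction energy shifts by +8.2 kcal/mol. For this class (73 counted steps), the shift has its median at +7.7 kcal/mol; +6.9 kcal/mol to +9.6 kcal/mol holds eight of ten; this step, not one of those counted, lies inside that span. For a further step of this class, the class's rule gives that step's reaction energy at B3LYP-D3(BJ)/def2-TZVP as the one at B3LYP-D3(BJ)/def2-SVP plus 7.7 kcal/mol, usually to within 1.9 kcal/mol (how far that span reaches from its median); such a margin covers the move from one level to the other and says nothing of the error left at the second. Applied to this step, the rule turns 2.6 kcal/mol into 10.3 kcal/mol (plus 7.7 kcal/mol); at B3LYP-D3(BJ)/def2-TZVP the calculation gives 10.8 kcal/mol, 0.5 kcal/mol away, inside the margin.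

How often such an estimate holds was counted on some computed cases of the class; for further cases it may hold less often.

With the geometries unchanged, a better level, ωB97M-V/def2-TZVP, gives this step a reaction energy of 0.0 kcal/mol.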